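`C[CH:4]=[C:2]=O.C1CO[CH:9]=[CH:8]C1>>C[C@@H:4]1[C:2](=O)[C@H:8]2CCCO[C@@H:9]12`

`O=[C:2]=[CH:4]Cl.C1CO[CH:9]=[CH:8]C1>>O=[C:2]1[C@@H:4](Cl)[C@@H:9]2OCCC[C@H:8]12`

The pair shown is made of two reactions of a single class: from left to right as drawn, a [2+2] cycloaddition of a ketene with an alkene to a cyclobutanone each time.

Both reactions have the same alkene on the left-hand side: a six-membered ring of five carbon atoms and one oxygen atom, with a double bond between C8 and C9 and with C9 bound to the ring oxygen. Beside it stands a ketene, in which C2 is doubly bound to C4 and to its oxygen atom. The right-hand side of each reaction is one molecule of two fused rings: the six-membered ring and a new four-membered ring of C2, C4, C9 and C8, which share C8-C9. Two bonds form, the same two in both reactions: C4-C9 and C2-C8. C4-C2 drops to a single bond, and C8-C9 drops to a single bond. C2 is now the carbonyl carbon of the four-membered ring. One group distinguishes the two reactions: the methyl member carries a methyl group on C4, the chloro member a chlorine atom. On each side this group stands directly on C4, an atom whose bonds change. On the left-hand side C4 is the ketene end bound to C2; on the right-hand side it is the ring atom between C2 and C9, opposite C8.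

Lower means further towards the negative; at 1.0 kcal/mol or less apart, two reaction energies are too close to call; the level B3LYP-D3(BJ)/def2-SVP and electronic energy are common to the four reaction energies; both reaction energies are defined alike: the difference between the separate, relaxed molecules of the two sides, with the left-hand side subtracted; in the solvent model no structure is relaxed again: reactants and products stand as optimised in the gas phase.

In the gas phase the methyl member shows a reaction energy of -24.6 kcal/mol, the chloro member one of -30.6 kcal/mol: a difference of 6.0 kcal/mol, and the chloro member lies lower.

Taken in a conductor-like polarizable continuum model of acetonitrile, the reaction energy is -25.6 kcal/mol in the methyl member's case and -31.4 kcal/mol in the chloro member's: the chloro member is lower in reaction energy by 5.8 kcal/mol.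

On paper, the chloro member's reaction forwards and the methyl member's backwards add up to an exchange, whose energy is the chloro member's reaction energy less the methyl member's.

On going from the gas phase to the conductor-like model of acetonitrile the reaction energy of the methyl member shifts by -1.0 kcal/mol, the one of the chloro member by -0.8 kcal/mol: the difference goes from -6.0 kcal/mol to -5.8 kcal/mol, a change of 0.2 kcal/mol.

Within the class (45 counted pairs from 58 reactions), a reaction energy shifts by 1.5 kcal/mol in the median, a difference by 0.5 kcal/mol (sizes only); eight in ten differences change by 0.8 kcal/mol at most; ranking is possible in the gas phase for 39 pairs: in the conductor-like model of acetonitrile the ranking comes out the same in 39, opposite in none, too close to call in none; that count includes this pair.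

For one more pair from the class, the difference in the conductor-like model of acetonitrile can be put equal to the one in the gas phase, a rule that is off by 0.8 kcal/mol or less eight times out of ten; of the 39 ranked pairs the ranking survives in 39; single reaction energies are shifted at least twice as much, 1.5 kcal/mol against 0.5 kcal/mol in the median; the accuracy of the continuum model is not what these counts test.

This pair's own difference changes by 0.2 kcal/mol between the two settings, within the rule's 0.8 kcal/mol; the chloro member stays the lower member, in the gas phase and in the conductor-like model of acetonitrile.

How often such an estimate holds was counted on some computed cases of the class; for further cases it may hold less often.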